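`COC(OC)[C:8]1=[CH:6][C@@H:7](C)[N:4]=[N:5][CH2:9]1`

The dimethoxymethyl group, a carbon bearing one hydrogen and two methoxy groups, sits on C8 of the reactant `COC(OC)[C:8]1=[CH:6][C@@H:7](C)[N:4]=[N:5][CH2:9]1`. C8 is one carbon of the ring's carbon-carbon double bond, and C6, the other carbon of that double bond, carries one hydrogen. C7, next to C6, carries a methyl group and one hydrogen, and it is a stereocentre as drawn. C9, next to C8, is a methylene carbon with no other substituent. N4 and N5 carry no group; a double bond joins them, N4 is bonded to C7, and N5 is bonded to C9. The molecule is a six-membered ring of four carbon atoms and two adjacent nitrogen atoms. The labelled reaction is `COC(OC)[C:8]1=[CH:6][C@@H:7](C)[N:4]=[N:5][CH2:9]1>>COC(OC)[C:8](/[CH:6]=[CH:7]/C)=[CH2:9].[N:4]#[N:5]`. C7-N4 and C9-N5 break, so the ring opens and the two nitrogen atoms leave as dinitrogen, `[N:4]#[N:5]`, in which N5-N4 is a triple bond. C7-C6 rises to a double bond, C8-C9 rises to a double bond, and C6-C8 drops to a single bond. The four carbon atoms C9, C8, C6 and C7 thus form the open-chain diene `[CH2:9]=[C:8](/[CH:6]=[CH:7]/C)C(OC)OC`. In this product, C9 is the methylene end of the diene and C8, beside it, is an inner carbon that bears the dimethoxymethyl group. C6 is the second inner carbon, with its one hydrogen. C7 is the other end of the diene, with its methyl group and one hydrogen, and as drawn it is no longer a stereocentre. The double bond at C7 is drawn with the methyl group trans to C8. Each group stays on the carbon that carried it in the reactant.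

For this reaction's class there is a card, counted over 36 reactions that we computed ourselves; as drawn, each is a retro-Diels-Alder loss of dinitrogen from a 3,6-dihydropyridazine to a diene, and each has a path that joins its two ends; all of them start from a 3,6-dihydropyridazine with groups beside nitrogen and on the double bond, and vary in the group on a double-bond carbon of 3,6-dihydropyridazine, with a fixed methyl group on the saturated ring carbon on the far side of the double bond. A barrier counts from the minimum at the reactant end of the path; all energies are electronic, at ωB97M-V/def2-TZVP//B3LYP-D3(BJ)/def2-SVP in the gas phase. The card's barriers have a median of 12.3 kcal/mol; eight of ten lie between 11.6 kcal/mol and 12.9 kcal/mol. How far such an estimate carries, the members show: left out in turn and given the median of the others, they are missed by 0.5 kcal/mol on the mean; for 97% of them the estimate lies within two kcal/mol. Made without this reaction, the estimate is 12.3 kcal/mol. Its calculated barrier is 11.8 kcal/mol. Against the card's middle eight tenths this barrier lies inside the span. The estimate missed by 0.5 kcal/mol, too high; that is about as large as the card's mean error of 0.5 kcal/mol. At the saddle point, C7-N4 measures 1.84 Å to 1.90 Å in eight of ten of the card's reactions, 1.88 Å by the card's estimate and 1.86 Å in the calculation; C9-N5 measures 1.74 Å to 1.81 Å in eight of ten of the card's reactions, 1.77 Å by the card's estimate and 1.78 Å in the calculation. As judged by how far its bonds have changed, the saddle point is early.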